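`O=[C:1]=[CH:8]F.CC(C)[CH:5]=[O:7]>>CC(C)[C@H:5]1[C@H:8](F)[C:1](=O)[O:7]1`

`C[Si](C)(C)[CH:8]=[C:1]=O.CC(C)[CH:5]=[O:7]>>CC(C)[C@H:5]1[C@H:8]([Si](C)(C)C)[C:1](=O)[O:7]1`

The two reactions drawn here belong to one class: read from left to right, each is a [2+2] cycloaddition of a ketene with a carbonyl compound to a beta-lactone.

The single change between the two structures is the group on C8: a fluorine atom in the fluoro member, a trimethylsilyl group attached through silicon in the trimethylsilyl member. C8 also carries one hydrogen in each reaction. The ketene is accordingly fluoroketene in the fluoro member and trimethylsilylketene in the trimethylsilyl member; in both, C8 is doubly bonded to C1, and C1 is doubly bonded to an oxygen atom. The other partner is the same aldehyde in both reactions, isobutyraldehyde, whose carbonyl carbon C5 bears one hydrogen and an isopropyl group and is doubly bonded to O7. In both reactions two bonds form, C8-C5 and C1-O7. C8-C1 drops to a single bond, and C5-O7 drops to a single bond. The varied group stands directly on an atom that gains a bond, C8. Each product is a beta-lactone, a four-membered ring of three carbons and one oxygen. In that ring, C1 retains its carbonyl oxygen outside the ring, C5 its isopropyl group, and C8 its fluorine atom or trimethylsilyl group.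

One set of geometries, from B3LYP-D3(BJ)/def2-SVP, serves both levels; no lower barrier is named where the two lie within 1.0 kcal/mol; either member's barrier starts from the separated molecules; the numbers compared are electronic energies in the gas phase.

The fluoro member's barrier stands at 12.3 kcal/mol and the trimethylsilyl member's at 31.4 kcal/mol at M06-2X/def2-TZVP: the fluoro member has the lower barrier, by 19.1 kcal/mol.

At ωB97M-V/def2-TZVP one finds a barrier of 11.3 kcal/mol for the fluoro member and of 29.6 kcal/mol for the trimethylsilyl member; between the two lies a gap of 18.3 kcal/mol, the fluoro member being the lower.

Between M06-2X/def2-TZVP and ωB97M-V/def2-TZVP the two barriers move by -1.0 kcal/mol (the fluoro member) and -1.8 kcal/mol (the trimethylsilyl member); the gap between the two, counted as the trimethylsilyl member's barrier less the fluoro member's, changes from +19.1 kcal/mol to +18.3 kcal/mol, by 0.8 kcal/mol.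

Over 461 counted pairs, made of 357 reactions of this class, a gap moves by 0.2 kcal/mol in the median where a barrier moves by 1.0 kcal/mol (sizes alone), and by 0.6 kcal/mol or less in eight pairs of ten; counted over the 335 pairs whose gap is called at M06-2X/def2-TZVP: the same order at ωB97M-V/def2-TZVP in 322, the other order in none, too close to call in 13; this pair is among those counted.

For a further pair of this class, the gap at ωB97M-V/def2-TZVP is estimated as the gap at M06-2X/def2-TZVP, plus or minus 0.6 kcal/mol in eight cases of ten; a single barrier is another matter: its median move, 1.0 kcal/mol, is at least twice the gap's, 0.2 kcal/mol; what is counted is what the change of level does to a pair's gap, not the error of either level.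

Here the gap moves by 0.8 kcal/mol, which is beyond the allowance of 0.6 kcal/mol; the pair's order holds: the fluoro member has the lower barrier at M06-2X/def2-TZVP and at ωB97M-V/def2-TZVP.

How often such an estimate holds was counted on some computed cases of the class; for further cases it may hold less often.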